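Question: for the rearrangement of `C/[CH:9]=[C:6](/N)N[CH:1]=[C:4](C)[CH3:3]` into `C=C(C)C1NC1(N)CC`, how high is the barrier, and what does the transition state look like?

On seeing the structures, the forecaster thought of an intramolecular ene-type hydrogen transfer taking place as a single event. The drawn structures show what has to happen. H3 leaves the methyl carbon C3, the C3-H3 bond breaks, and the C9-H3 bond forms. The C6-C1 bond forms as well. C1 and C6 are both bonded to the same nitrogen, so this closure makes a three-membered ring in the product. The six atoms H3, C3, C4, C1, C6 and C9 make up the ring of reacting atoms.

The forecaster reasoned that the small ring was the decisive feature. It reasoned that the reactant would give up the conjugation of its nitrogen lone pairs with both double bonds. The product should therefore lie above the reactant in energy, and the transition state was expected to be late. The forecaster argued that the amino group on C6 and the methyl group on C9 would give the transfer no polar help. Bending C1 and C6 toward each other around the nitrogen was expected to cost energy already at the saddle point. The forecaster concluded that the barrier should lie above that of an ordinary ene reaction. The C3-H3 bond was expected to be clearly stretched at the saddle point. The forecaster thought that C6-C1 should be quite short there, since it would start from the distance across the nitrogen.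

Now the geometry of the optimised saddle point. The hydrogen sits between its two carbons, with C9-H3 measuring 1.46 Å at the transition state and C3-H3 measuring 1.49 Å. For the breaking bond, the forecast of 1.40 Å for C3-H3 is 0.09 Å shorter than the calculated value and counts as a hit. The ring-closing contact appears as C6-C1 measuring 2.08 Å. The forecast of 1.95 Å for C6-C1 is 0.13 Å shorter than the calculated value and counts as a hit. The structure has a single imaginary frequency of 1390i cm-1; in that mode C9-H3 makes up 53% of the stretching of the three forming and breaking bonds in the imaginary mode, and C6-C1 makes up 0% of the stretching of the three forming and breaking bonds in the imaginary mode.

How far have the bonds come? A convention is needed here: by bond order is meant the Wiberg bond order in the IAO basis, by charge the IAO charge, at B3LYP-D3(BJ)/def2-SVP. On that scale C3-H3 has covered 53% of the way to its product bond order at the transition state, C9-H3 has covered 48% of the way to its product bond order, and C6-C1 has covered 26% of the way to its product bond order. In the calculation, the three forming and breaking bonds have made 42% of their change in bond order on average. As to where the saddle point lies on the path, the blind forecast that the transition state would be late does not hold: the transition state is central.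

The energy remains, and its convention comes with it: energies are given in electronic energy at ωB97M-V/def2-TZVP//B3LYP-D3(BJ)/def2-SVP in the gas phase, unless something else is named, and a barrier is counted from the minimum at the reactant end of the path. The product end gives a reaction energy in electronic energy between the minima at the two ends of the path at ωB97M-V/def2-TZVP//B3LYP-D3(BJ)/def2-SVP in the gas phase that comes to 16.7 kcal/mol. The climb to the saddle point is a barrier in electronic energy above the minimum at the reactant end of the path at ωB97M-V/def2-TZVP//B3LYP-D3(BJ)/def2-SVP in the gas phase that comes to 74.2 kcal/mol. Against this number, the blind forecast of 50.0 kcal/mol for the barrier in electronic energy above the minimum at the reactant end of the path at ωB97M-V/def2-TZVP//B3LYP-D3(BJ)/def2-SVP in the gas phase lies 24.2 kcal/mol under the calculated value.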